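As drawn, `Cl[c:4]1[cH:9][cH:8][cH:2]o1` is a five-membered ring with one ring oxygen flanked by two carbons: C4 carries the chlorine, C2 carries a hydrogen. Its partner `C[N:3]=[O:7]` has a methyl group on N3, which is doubly bonded to O7. In the product `C[N:3]1[O:7][C@:4]2(Cl)[CH:9]=[CH:8][C@H:2]1O2` the bonds C2-N3 and C4-O7 are new bonds, so C4 ends up bonded to chlorine and to two oxygen atoms. At the transition state the reacting atoms form a ring of six atoms, and the approach is endo.

The forecaster reasoned that the weak pi bond between nitrogen and oxygen should make the nitroso partner very reactive. It expected the chlorine to slow the addition only slightly by inductive withdrawal. For the reaction energy the forecaster argued that giving up the cyclic stabilisation of the five-membered ring would be costly, but that the trade of the weak pi bond for two strong sigma bonds should outweigh that cost.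

A convention comes before any energy: the level is ωB97M-V/def2-TZVP//B3LYP-D3(BJ)/def2-SVP in the gas phase and the energies are given in electronic energy, unless something else is named; a barrier is counted from the separated molecules. The saddle point then shows a barrier in electronic energy above the separated molecules at ωB97M-V/def2-TZVP//B3LYP-D3(BJ)/def2-SVP in the gas phase that comes to 18.4 kcal/mol. The blind forecast of 13.0 kcal/mol for the barrier in electronic energy above the separated molecules at ωB97M-V/def2-TZVP//B3LYP-D3(BJ)/def2-SVP in the gas phase was 5.4 kcal/mol too low. The two sides of the equation are separated by a -8.8 kcal/mol reaction energy in electronic energy between the separate, relaxed molecules of the two sides at ωB97M-V/def2-TZVP//B3LYP-D3(BJ)/def2-SVP in the gas phase. On the energy balance, the blind forecast of -10.0 kcal/mol for the reaction energy in electronic energy between the separate, relaxed molecules of the two sides at ωB97M-V/def2-TZVP//B3LYP-D3(BJ)/def2-SVP in the gas phase was 1.2 kcal/mol too low, which counts as a hit.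

The same saddle point can be quoted in other kinds of energy. For the vibrational ground state, going from electronic energy to electronic energy with zero-point energy at B3LYP-D3(BJ)/def2-SVP in the gas phase raises the barrier, counted from the separated molecules, by 2.2 kcal/mol. For the thermal correction, going from electronic energy to enthalpy at B3LYP-D3(BJ)/def2-SVP in the gas phase moves the barrier, counted from the separated molecules, by 1.0 kcal/mol, which counts as about the same. The next kind of energy is a different matter: going from electronic energy to free energy (harmonic, 1 atm) at B3LYP-D3(BJ)/def2-SVP in the gas phase raises the barrier, counted from the separated molecules, by 15.5 kcal/mol. In the treatment of low modes after Grimme, the entropy of each vibration lies between that of a harmonic oscillator and that of a free rotor, closer to the rotor the softer the vibration, while zero-point energy and enthalpy stay harmonic. With it the calculation yields a barrier in free energy (low modes after Grimme, 1 atm) above the separated molecules at ωB97M-V/def2-TZVP//B3LYP-D3(BJ)/def2-SVP in the gas phase that comes to 33.9 kcal/mol. With the change of standard state one obtains a barrier in free energy (low modes after Grimme, 1 M) above the separated molecules at ωB97M-V/def2-TZVP//B3LYP-D3(BJ)/def2-SVP in the gas phase that comes to 32.0 kcal/mol.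

There remains the starting point of the count. The two partners form a complex, and from it the calculation has a barrier in electronic energy above the complex of the two partners at ωB97M-V/def2-TZVP//B3LYP-D3(BJ)/def2-SVP in the gas phase that comes to 21.1 kcal/mol. In free energy the same zero leaves a barrier in free energy (low modes after Grimme, 1 atm) above the complex of the two partners at ωB97M-V/def2-TZVP//B3LYP-D3(BJ)/def2-SVP in the gas phase that comes to 24.7 kcal/mol. At the level of the geometry, counted from the complex of the two partners the barrier in electronic energy at B3LYP-D3(BJ)/def2-SVP in the gas phase is 4.6 kcal/mol higher than counted from the separated molecules. One caution: in a basis of this size each partner borrows the other's basis functions once the two are close, which lowers the complex and the transition state by a few kcal/mol against the separated molecules (basis-set superposition).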